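The forecaster had drawings to go on and no numbers: it saw the structures and the bonds that change, and it saw nothing of the calculation. The step as drawn is `CC(C)(C)O[C@@:5](Oc1ccccc1)([N@@H+:11]1CCC(NC(=O)CCc2ccc3ccccc3c2)=C(C(=O)O)C1)[O-:8].c1ccc[nH:7][c:3]1=[O:4]>>C(C)(O[C@:5](Oc1ccccc1)([OH:8])[N:11]1CCC(=C(C1)C(O)=O)NC(=O)CCc1cc2ccccc2cc1)(C)C.c1[n:7][c:3](ccc1)[OH:4]`.

In kind, the step is a proton relay through 2-pyridone that turns a zwitterionic tetrahedral adduct into the neutral form.

Start with what the drawing offers. In the substrate, C5 carries four oxygen and nitrogen neighbours: the oxygen of the tert-butyl ether, the oxygen of the phenyl ether, O8 and N11. O8 bears the negative charge and N11 the positive one, and H11 sits on N11. The substrate also holds a six-membered ring with a carboxylic acid group and an amide side chain, and neither group is drawn differently on the two sides. In the pyridone, H7 sits on N7, and O4 is doubly bonded to the neighbouring C3. On the product side, the former H7 sits on O8, N11 is neutral, and the former H11 sits on O4. Two bonds form, O8-H7 and H11-O4, and two break, N11-H11 and N7-H7.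

In the gas phase the forecaster expected the charge separation to be poorly supported. Removing that separation should give a strong driving force. The forecaster assumed that the two molecules would be tightly bound from the beginning. It reasoned that the heavy atoms would need to move very little. The barrier should then be just the cost of compressing the ring and moving the protons.

For H7, the forecaster judged O8 a strong base. It thought N7-H7 fairly acidic. Both features should bring H7 close to the centre between N7 and O8. N7-H7 should be clearly stretched, and O8-H7 should be slightly the longer of the two.

The source of the energies and coordinates is OrbMol v2, which is a neural network potential.

Energies are gas-phase electronic energy, counted from the starting minimum; at the start of the path the molecules lie together as a single complex.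

The reaction as drawn comes with a -0.9 kcal/mol reaction energy, from one end of the path to the other, with the products together as one complex. At this level, and from complex to complex, the driving force is weaker than the forecaster expected. How high is the climb? The calculation puts it at a barrier of 6.5 kcal/mol. The blind forecast of 3.0 kcal/mol for the barrier was 3.5 kcal/mol too low. Only one starting conformer and arrangement of the partners was followed.

Now the geometry, beginning with the two sides of the reaction. The reactant has N11-H11 measuring 1.05 Å at the reactant end and N7-H7 at 1.04 Å at the start of the path. The product has O8-H7 of length 1.00 Å in the path's last minimum and H11-O4 at 0.99 Å at the path's end.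

Next comes the transition state, and the proton to look at here is H11. The computed structure shows N11-H11 at 1.12 Å at the saddle and H11-O4 at 1.44 Å in the transition state. Wiberg bond orders were computed with GFN2-xTB. Around H11, the same structure shows a bond order of 0.66 for N11-H11 at the saddle point and a bond order of 0.23 for H11-O4. The two carbon-oxygen bonds at the ends of the relay carry a bond order of 1.12 for C5-O8 and a bond order of 1.36 for O4-C3.

H7 comes next. On its oxygen side the saddle point has a bond order of 0.54 for O8-H7 and O8-H7 at 1.13 Å in the transition state. The guess of 1.27 Å for O8-H7 ended up 0.14 Å too long. On its nitrogen side stand a bond order of 0.32 for N7-H7 and N7-H7 at 1.39 Å in the transition structure. The forecast of 1.24 Å for N7-H7 proved 0.15 Å too short. The potential approximates ωB97M-V/def2-TZVPD. A correction fitted to DFT on similar steps lowered the energy of the saddle point by three tenths of a kcal/mol. Zero-point energy is not part of the electronic energies, while a hydrogen moves in this step.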